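`C[C:7](=[O:9])[N:8](c1ccncc1)[SiH3:1]`

Notes on this one, starting with what sits around the reacting atoms. N8 carries three groups: a silyl group (Si1 with its three hydrogens), a pyridine ring bonded through the ring carbon opposite the ring nitrogen, and the acetyl carbon C7. C7 carries a methyl group and a double bond to O9, and O9 has no other partner. The step as drawn: `C[C:7](=[O:9])[N:8](c1ccncc1)[SiH3:1]>>C/[C:7]([O:9][SiH3:1])=[N:8]\c1ccncc1`. As drawn, from left to right, this step is a 1,3-shift of a silyl group from nitrogen to oxygen. The left side is an acetamide with the silyl group and the pyridine ring both on its nitrogen. The right side is a silyl imidate, an isomer of the left side. In it C7 holds the methyl group, O9 and N8; O9 bridges C7 and Si1; N8 has two neighbours, C7 and the ring carbon. New on the product side is Si1-O9, which forms as Si1 passes from N8 to O9. Gone from the product side is Si1-N8, which breaks. N8-C7 rises to a double bond. C7-O9 drops to a single bond. The two levels differ in how the energy is computed, not in the structures: the geometries are those of B3LYP-D3(BJ)/def2-SVP; the comparison is of electronic energies in the gas phase; reaction energies are differences between the reactant and the product, each at its lowest located minimum. For this step the calculation gives a reaction energy of 1.4 kcal/mol at B3LYP-D3(BJ)/def2-SVP and of -0.3 kcal/mol at B3LYP-D3(BJ)/def2-TZVP: the reaction energy shifts by -1.7 kcal/mol; the two levels give the reaction energy opposite signs. Over 198 counted steps of this class, shifts run from -2.3 kcal/mol to -1.5 kcal/mol in eight cases of ten, with a median of -1.7 kcal/mol; this step is among those counted and lies inside that span. As to a further step of the class, take 1.7 kcal/mol off its reaction energy at B3LYP-D3(BJ)/def2-SVP to estimate the one at B3LYP-D3(BJ)/def2-TZVP, allowing 0.6 kcal/mol, that span's farthest reach from its median; that margin is on the change of level alone. On this step 1.4 kcal/mol less 1.7 kcal/mol gives -0.3 kcal/mol, which is the value computed at B3LYP-D3(BJ)/def2-TZVP to the tenth.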